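I start with the groups on the reacting atoms. The diene is `C/[CH:8]=[CH:2]/[CH:7]=[CH2:6]`. C8 carries a methyl group. C6 is an unsubstituted methylene end. C2 and C7 are the inner carbons. The other molecule is `CO/[CH:5]=[CH:4]/C#N`. C5 carries a methoxy group. C4 carries a cyano group. The two groups stand trans across C5-C4.

Now the bonds. The product is `CO[C@H:5]1[CH2:6][CH:7]=[CH:2][C@H:8](C)[C@@H:4]1C#N`. C6-C5 forms. C8-C4 forms. Those two new bonds close a cyclohexene ring. C6-C7 drops to a single bond. C2-C8 drops to a single bond. C5-C4 drops to a single bond. C7-C2 rises to a double bond. I see which ends meet: the methylene end C6 joins the methoxy carbon C5, and the methyl carbon C8 joins the cyano carbon C4. In the product the methyl group, the cyano group and the methoxy group stand on three neighbouring ring carbons.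

At the saddle point the reacting atoms form a ring of six atoms, and its shape is endo. The saddle point and the minima on both sides were optimised at B3LYP-D3(BJ)/def2-SVP. Every other level enters as a single point on those structures.

What do I want to know? How high is the barrier at the level of the geometries? What do the other two levels give for the same step, and which way does each shift go?

I fix the convention before any energy: barriers are counted from the separated molecules; unless something else is named they are given in electronic energy, in the gas phase, at B3LYP-D3(BJ)/def2-SVP.

I take the geometries' own level. The calculation gives a barrier in electronic energy above the separated molecules at B3LYP-D3(BJ)/def2-SVP in the gas phase that comes to 20.4 kcal/mol. With it comes a -36.1 kcal/mol reaction energy in electronic energy between the separate, relaxed molecules of the two sides at B3LYP-D3(BJ)/def2-SVP in the gas phase.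

Next level. The single points yield a barrier in electronic energy above the separated molecules at ωB97X-D/6-311+G(d,p)//B3LYP-D3(BJ)/def2-SVP in the gas phase that comes to 25.6 kcal/mol. The shift is settled: in electronic energy in the gas phase, the change from B3LYP-D3(BJ)/def2-SVP to ωB97X-D/6-311+G(d,p)//B3LYP-D3(BJ)/def2-SVP raises the barrier, counted from the separated molecules, by 5.3 kcal/mol. Computed beside it is a -39.9 kcal/mol reaction energy in electronic energy between the separate, relaxed molecules of the two sides at ωB97X-D/6-311+G(d,p)//B3LYP-D3(BJ)/def2-SVP in the gas phase.

The remaining level. Here I find a barrier in electronic energy above the separated molecules at ωB97M-V/def2-TZVP//B3LYP-D3(BJ)/def2-SVP in the gas phase that comes to 26.2 kcal/mol. The step ends with a -39.7 kcal/mol reaction energy in electronic energy between the separate, relaxed molecules of the two sides at ωB97M-V/def2-TZVP//B3LYP-D3(BJ)/def2-SVP in the gas phase. As for the shift, in electronic energy in the gas phase, the change from B3LYP-D3(BJ)/def2-SVP to ωB97M-V/def2-TZVP//B3LYP-D3(BJ)/def2-SVP raises the barrier, counted from the separated molecules, by 5.9 kcal/mol.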